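Question: Follow the step `O=C1CC/[N+:6](=[CH:7]/c2ccc(F)cc2)[N-:8]1.C[CH:4]=[O:2]>>C[C@@H:4]1[N:8]2C(=O)CC[N:6]2[C@H:7](c2ccc(F)cc2)[O:2]1` along its path, and state how high its barrier stands.

Answer: The reactant end holds the dipole `O=C1CC/[N+:6](=[CH:7]/c2ccc(F)cc2)[N-:8]1` and the carbonyl compound `C[CH:4]=[O:2]`. The dipole has a five-membered ring that contains a carbonyl group. In that ring, N6 bears the formal positive charge and a double bond to C7, which lies outside the ring and carries one hydrogen and the fluorophenyl group. N8 bears the formal negative charge and is bonded to N6 and to the carbonyl carbon of the ring. Two methylene groups link that carbonyl carbon to N6. In the carbonyl compound, C4 carries a methyl group, one hydrogen and a double bond to O2. The step drawn here, read from left to right, is a 1,3-dipolar cycloaddition of an azomethine imine to a carbonyl group.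

The product is `C[C@@H:4]1[N:8]2C(=O)CC[N:6]2[C@H:7](c2ccc(F)cc2)[O:2]1`, and it holds two five-membered rings. Set against the reactants, it shows that two bonds form: C7-O2 and N8-C4. C7-N6 drops to a single bond, and O2-C4 drops to a single bond. A new ring closes through N6, C7, O2, C4 and N8. The ring carbonyl group and the fluorine atom keep their bonds as drawn.

The energy along the path comes next. The level is B3LYP-D3(BJ)/def2-SVP in the gas phase, the energies are given in electronic energy and a barrier is counted from the complex of the two partners, unless something else is named. The changes in the bonds are followed as well, and the charges are IAO charges and the bond orders are of Wiberg's kind, in the IAO basis. The path runs in one stage.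

The atoms to watch are C7 and O2, and N8 and C4. At 51% of the stretch of the path in which the bonds change, the electronic energy at B3LYP-D3(BJ)/def2-SVP in the gas phase is 18.0 kcal/mol above the complex of the two partners, with C7-O2 at 2.05 Å (bond order 0.28), N8-C4 at 1.95 Å (0.44).

Where does the transition state lie? 56% of the stretch of the path in which the bonds change lies before the transition state. Early or late is judged here by the bond orders: on average the two forming bonds have come 44% of their way at the transition state (early under 40%, late over 60%), which makes it central; the place on the way, in per cent of the stretch, is a second measure. Its shape is exo, with the methyl group on C4 pointing away from N6, the dipole's middle atom.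

How high is the barrier? The calculation gives a barrier of 18.4 kcal/mol at B3LYP-D3(BJ)/def2-SVP in the gas phase, in electronic energy, above the complex of the two partners; beside it stands a barrier of 16.3 kcal/mol at ωB97M-V/def2-TZVP//B3LYP-D3(BJ)/def2-SVP in the gas phase, in electronic energy, above the complex of the two partners.

Next in view are C7 and O2, and N8 and C4, once more. At 74% of the stretch of the path in which the bonds change, the electronic energy at B3LYP-D3(BJ)/def2-SVP in the gas phase is 13.4 kcal/mol above the complex of the two partners, with C7-O2 at 1.79 Å (bond order 0.60), N8-C4 at 1.69 Å (0.74). The path goes on beyond the point at 74% of that stretch: the energy there is still 20.2 kcal/mol above the minimum at the product end of the path. The step has a -6.8 kcal/mol reaction energy at B3LYP-D3(BJ)/def2-SVP in the gas phase, in electronic energy, between the minima at the two ends of the path. On the same geometries the more reliable ωB97M-V/def2-TZVP gives this step a reaction energy of -14.5 kcal/mol.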